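What does it cost to make the one new bond in this drawing? Let us put the step on the board: `c1(C(C)C)cc2C(=O)C[C@H]3[C@@]4(C)CO[C@H]([C@]3(c2[c:1]c1OC[CH:4]=[CH2:6])CCC4)OCC>>[C@H]1(OCC)[C@]23[C@H]([C@](C)(CCC3)CO1)CC(=O)c1cc(C(C)C)c3OC[CH:4][CH2:6][c:1]3c12`. What happens here is an attack of an aryl radical on an allyl group that makes a six-membered ring.

We read the structures slowly. In the reactant, C1 is the aryl carbon that carries the radical, and its neighbour on one side bears the oxygen of the allyl group. That oxygen links through a methylene carbon to C4, and C4 is joined by the double bond to the terminal carbon C6. The oxygen-bearing carbon has the isopropyl group on its other side. The other neighbour of C1 carries a quaternary carbon of the fused skeleton. The ketone and the ethoxy group stand on other rings.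

Comparing the two sides of the drawing, C6-C1 forms and C6-C4 becomes a single bond. The drawing shows no bond breaking. In the product, the unpaired electron sits on C4.

Two questions come next. How far apart are C6 and C1 in the transition structure? And how much has the alkene bond changed there?

Our alkene has a C6-C4 distance of 1.32 Å at the reactant end. Beside it we write C6-C4 measuring 1.35 Å in the transition structure and C6-C1 measuring 2.28 Å in the transition state. The third column on the board holds C6-C1 measuring 1.52 Å at the path's end and C6-C4 measuring 1.49 Å in the path's last minimum.

Now, how high is the climb? A neural network potential named OrbMol v2 produced both energies and geometries. For the energies, numbers mean gas-phase electronic energy, counted from the path's first minimum. The closure has a 9.0 kcal/mol barrier. The path began from a single starting conformer.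

And where does the step finish? The calculation places it at a reaction energy of -28.8 kcal/mol from start to end of the path. The potential mimics ωB97M-V/def2-TZVPD.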